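Look at the groups that sit on and next to the reacting atoms in this step: `C[C@@H](c1cccc([N+](=O)[O-])c1)[CH:9]=[O+:1][BH3-:4]>>C[C@@H](c1cccc([N+](=O)[O-])c1)[CH2:9][O:1][BH2:4]`. The step drawn here, read from left to right, is a hydride shift from boron to carbon in the Lewis adduct of a borane and a carbonyl compound.

What does the left-hand molecule carry at C9? C9 bears one hydrogen of its own, a double bond to O1, and a neighbouring carbon that holds a hydrogen, a methyl group and a phenyl ring. That ring has a nitro group meta to the side chain. What sits on the other side of O1? O1 is drawn with a positive charge and is bonded to B4, which is drawn with a negative charge and holds three hydrogens, one of them H4. Which bonds change? H4 passes from B4 to C9: the H4-C9 bond forms and the B4-H4 bond breaks. C9-O1 drops to a single bond. And the right-hand molecule? There C9 carries two hydrogens, the former H4 among them. O1 has no formal charge and links C9 to B4, which holds two hydrogens and has no formal charge either.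

Each barrier stands above the reactant at its lowest located minimum; the structures are the gas-phase ones throughout, and a solvent model is laid on them in single-point calculations; the level is B3LYP-D3(BJ)/def2-SVP throughout, and the kind of energy is electronic. For this step a barrier of 19.4 kcal/mol in a conductor-like polarizable continuum model of acetonitrile stands beside one of 19.8 kcal/mol in the SMD (solvation model based on density) continuum model of acetonitrile: a change of +0.4 kcal/mol. Taking the 257 counted steps of the class together, eight of ten shifts lie from +0.3 kcal/mol to +0.8 kcal/mol, around a median of +0.6 kcal/mol; this step belongs to those counted and lies within that span. If a further step of this class is in question, add 0.6 kcal/mol to the value in the conductor-like model of acetonitrile, and the result estimates that step's barrier in the SMD model of acetonitrile, plus or minus 0.3 kcal/mol, the span's greatest distance from the median; such a margin leaves each model's own error aside. Carried out on this step, the rule gives 19.4 kcal/mol plus 0.6 kcal/mol, that is 20.0 kcal/mol; in the SMD model of acetonitrile the calculation finds 19.8 kcal/mol; the two lie 0.2 kcal/mol apart, inside the margin; with nothing added the gap would be 0.4 kcal/mol.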